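Which bonds have to be made and broken in `CCOc1cccc[c:4]1[O:5]/[CH:6]=[N:9]/C>>CCOc1cccc[c:4]1[N:9](C)[CH:6]=[O:5]`? C4-N9 has to form and C4-O5 has to break. The step drawn here, read from left to right, is a Chapman rearrangement.

What are you looking at on the left? The reactant is one neutral molecule, an aryl formimidate. Its benzene ring carries two oxygen substituents on neighbouring ring carbons: an ethoxy group on one, and O5 on the other, which is C4. O5 links the ring to C6, a carbon that bears one hydrogen, and C6 is joined by a double bond to N9. N9 carries a methyl group. Count the atoms on both sides of the arrow and you find the same set: one molecule goes in, and one isomer comes out.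

Where does the ring end up? C4 is a ring carbon that exchanges one neighbour for another: it is bonded to O5 on the left and to N9 on the right. What happens in the chain between those two atoms? O5-C6 rises to a double bond. C6-N9 drops to a single bond.

And what stays as drawn? The ethoxy group stays on the ring carbon next to C4, the methyl group stays on N9, and the hydrogen stays on C6.

The product is a formamide: N9 now bears three carbons, namely C4, C6 and the methyl carbon, and O5 is now the carbonyl oxygen on C6.

Both barriers are electronic energies in the gas phase, counted from the reactant at its lowest located minimum, on geometries from B3LYP-D3(BJ)/def2-SVP.

At B3LYP-D3(BJ)/def2-SVP this step's barrier is 46.1 kcal/mol, at B3LYP-D3(BJ)/def2-TZVP 46.1 kcal/mol: a move by 0.0 kcal/mol.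

Its class, 117 steps computed alike, has a median of -0.5 kcal/mol for that change, with eight of ten from -1.8 kcal/mol to +0.1 kcal/mol: this step lies inside that span.

The class's median move, -0.5 kcal/mol, is small: what counts on a next step of this class computed alike is the allowance: the barrier at B3LYP-D3(BJ)/def2-SVP with the median added came within 1.3 kcal/mol of the barrier at B3LYP-D3(BJ)/def2-TZVP in eight of ten or more of these steps.

For this step too the sum came within the allowance: 45.6 kcal/mol, 0.5 kcal/mol from its barrier at B3LYP-D3(BJ)/def2-TZVP; with nothing added the two barriers lie 0.0 kcal/mol apart; this step is itself among the 117 steps counted.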